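A: Start with the groups on the reacting atoms, in the step as drawn: `CO[C:1](=[CH2:2])[CH-:5][N+:3]#[C:7]C(F)F>>CO[C:1]1=[CH:5][N:3]=[C:7](C(F)F)[CH2:2]1`. C7 carries a difluoromethyl group and is triple-bonded to N3. C2 is a methylene end, doubly bonded to C1, and C1 carries a methoxy group.

B: And C5?

A: C5 is a carbon with one hydrogen, joining C1 to N3. It carries the formal negative charge, and N3 the formal positive one.

B: Which bonds change?

A: C7-C2 is the new bond. C1-C2 drops to a single bond, N3-C7 drops to a double bond, and C5-C1 rises to a double bond. The product is a five-membered ring with no formal charges. As drawn, from left to right, this step is a 1,5-electrocyclisation of a C-vinyl nitrile ylide.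

B: Then the open questions. How high is the barrier of this closure? One saddle point can carry several numbers: what happens to the figure when the level of theory or the medium changes?

A: The setting, unless another is named: electronic energy, ωB97M-V/def2-TZVP//B3LYP-D3(BJ)/def2-SVP, the gas phase, with a barrier measured from the reactant at its lowest located minimum. For this closure the calculation gives a barrier of 12.1 kcal/mol above the reactant at its lowest located minimum, in electronic energy at ωB97M-V/def2-TZVP//B3LYP-D3(BJ)/def2-SVP in the gas phase.

B: That is one number from one method. What do other levels make of the same structures?

A: One set of structures, the saddle point and the minima on both sides as optimised at B3LYP-D3(BJ)/def2-SVP, gives a barrier in electronic energy above the reactant at its lowest located minimum in the gas phase of 13.1 kcal/mol at B3LYP-D3(BJ)/def2-SVP, 14.5 kcal/mol at M06-2X/6-311+G(d,p), 13.0 kcal/mol at PBE0-D3(BJ)/def2-TZVP, 13.8 kcal/mol at ωB97X-D/def2-TZVP and 12.1 kcal/mol at ωB97M-V/def2-TZVP.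

B: Now each against the level that produced the geometries. What is the shift?

A: First, from B3LYP-D3(BJ)/def2-SVP to M06-2X/6-311+G(d,p)//B3LYP-D3(BJ)/def2-SVP the barrier, counted from the reactant at its lowest located minimum, rises by 1.4 kcal/mol; both barriers are in electronic energy in the gas phase. Second, from B3LYP-D3(BJ)/def2-SVP to PBE0-D3(BJ)/def2-TZVP//B3LYP-D3(BJ)/def2-SVP the barrier, counted from the reactant at its lowest located minimum, moves by 0.1 kcal/mol: the two values count as about the same; both barriers are in electronic energy in the gas phase. Third, from B3LYP-D3(BJ)/def2-SVP to ωB97X-D/def2-TZVP//B3LYP-D3(BJ)/def2-SVP the barrier, counted from the reactant at its lowest located minimum, moves by 0.7 kcal/mol: the two values count as about the same; both barriers are in electronic energy in the gas phase.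

B: And the medium? Take the continuum models one solvent at a time.

A: The first solvent comes with two models. At B3LYP-D3(BJ)/def2-SVP, in electronic energy, a conductor-like polarizable continuum model of acetonitrile in place of the gas phase moves the barrier, counted from the reactant at its lowest located minimum, by 0.3 kcal/mol: the two values count as about the same. At B3LYP-D3(BJ)/def2-SVP, in electronic energy, the SMD (solvation model based on density) continuum model of acetonitrile in place of the gas phase moves the barrier, counted from the reactant at its lowest located minimum, by 0.5 kcal/mol: the two values count as about the same.

B: The second solvent?

A: It has the same two models. At B3LYP-D3(BJ)/def2-SVP, in electronic energy, a conductor-like polarizable continuum model of toluene in place of the gas phase moves the barrier, counted from the reactant at its lowest located minimum, by 0.1 kcal/mol: the two values count as about the same. At B3LYP-D3(BJ)/def2-SVP, in electronic energy, the SMD (solvation model based on density) continuum model of toluene in place of the gas phase moves the barrier, counted from the reactant at its lowest located minimum, by 0.6 kcal/mol: the two values count as about the same.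

B: Where does the step lead, once the ring is closed?

A: The step has a -41.8 kcal/mol reaction energy between the minima at the two ends of the path, in electronic energy at B3LYP-D3(BJ)/def2-SVP in the gas phase. It also has a -47.8 kcal/mol reaction energy between the minima at the two ends of the path, in electronic energy at ωB97M-V/def2-TZVP//B3LYP-D3(BJ)/def2-SVP in the gas phase.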